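How high is the barrier when this amide turns about its central bond? Here is the molecule, with the atoms that matter labelled: `c1(ccc([C@H]2[C:8](=[CH:1]NC(=O)C2)[C:2]([NH:7][c:3]2cc(OC)cc([c:4]2C)C)=[O:6])cc1)F`. The motion is a turn around the bond from carbon to nitrogen in an N-aryl amide. The moving part is C2-N7, where C2 carries the carbonyl oxygen O6 and the ring carbon C8, and N7 carries H7 and the aryl carbon C3. Look first at the ring on nitrogen, which has a methyl on C4, the neighbour of C3, another methyl next to that, and a methoxy group on the far side. Then look at the acyl side, where C8 shares a double bond with C1 in a ring holding a nitrogen and a second carbonyl, and the next ring carbon bears a fluorophenyl group. Behind geometries and energies stands the neural network potential OrbMol v2.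

The forecaster read C2-N7 as a secondary amide link, stiffened by N7 sharing its lone pair with the carbonyl at C2. The forecaster took the start, with C3 on the oxygen side, as the usual form, and placed the end a little higher, with the aryl ring pressed against the ring substituent at C8. At the saddle the lone pair was pictured turning out of conjugation with the carbonyl, and the estimate began from the barrier of a simple secondary amide. The aryl group on N7 competed for that lone pair and brought the barrier down, but the methyl on C4 turned the ring away from the amide plane and gave part of that back. The ring nitrogen, feeding through C1 and C8 into the carbonyl, left C2 less hungry for N7, and the easing of crowding between the methyl and the acyl group took off a little more. The forecaster also pictured the axis becoming almost a single bond to a pyramidal nitrogen.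

Now the energies. Numbers mean gas-phase electronic energy, counted from the starting minimum, unless noted. The calculation found a saddle point 12.2 kcal/mol above the start in electronic energy and a free energy barrier of 11.6 kcal/mol at 298 K (low modes after Grimme). The barrier comes from a single initial conformer. On the barrier in electronic energy the forecaster said 17.5 kcal/mol, which is 5.3 kcal/mol too high. The potential approximates ωB97M-V with def2-TZVPD. The step ends 1.0 kcal/mol below its start in electronic energy. In free energy at 298 K, end minus start is -1.1 kcal/mol. The guess that the end would lie a little higher than the start did not hold at this level. The same saddle stands at 13.2 kcal/mol in electronic energy for the reverse step.

Now the shape along the path. In the first minimum C3 stands on the side of O6, and in the second minimum H7 does. At the transition state C3 and H7 straddle the carbonyl plane and lean toward O6. The torsion angle O6-C2-N7-H7 reads 70° at the transition state, against about -175° in the first minimum and about 0° in the second minimum. In the first minimum the torsion O6-C2-N7-C3 is about 0°, at the transition state -66°, in the second minimum about -145°. C2-N7 runs from 1.37 Å through 1.44 Å at the saddle to 1.38 Å. For the axis at the saddle point the guess, 1.44 Å, equals what was computed. The angle sum at N7 goes from 360° in the first minimum to about 345° in the transition structure and to 351° in the second minimum. The group joined through C3-N7 turns as well, and in the first minimum the tilt about C3-N7, counted from flat, is about 15°, at the transition state about 5°, in the second minimum about 50°. C2-C8 turns as well on the way, and the tilt about C2-C8, counted from flat, reads about 30° at the saddle, against about 20° in the first minimum and about 10° in the second minimum. At the saddle point C2-C8 stands at 1.48 Å; it is 1.50 Å in the first minimum and 1.49 Å in the second minimum. Only one of the two paths over the top was computed.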